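In the reaction `N#C/[CH:4]=[CH:9]/[CH:8]=[CH2:5].c1coc([C:2](c2ccco2)=[S:6])c1>>N#C[C@@H:4]1[CH:9]=[CH:8][CH2:5][C:2](c2ccco2)(c2ccco2)[S:6]1`, a cyano group stands on C4, at one end of the four-carbon chain C4, C9, C8, C5, and the other end, C5, is a plain methylene carbon. In the partner, C2 carries two furan rings, each joined through a ring carbon next to the ring oxygen, and a double bond to S6. As drawn, from left to right, this step is a hetero-Diels-Alder reaction of a diene with a thiocarbonyl compound. As drawn, C5-C2 and C4-S6 are the new bonds. C8-C9 rises to a double bond, C5-C8 and C9-C4 drop to single bonds, and C2-S6 drops to a single bond. The product is drawn with a six-membered ring that holds one sulfur atom, and both furan rings stand on one carbon of that ring.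

How high is the saddle point between these two ends? From which starting point is that height counted, and how far does the number depend on the level of theory? Where does the step end in energy?

Unless something else is named, barriers are counted from the separated molecules and given in electronic energy, in the gas phase, at ωB97M-V/def2-TZVP//B3LYP-D3(BJ)/def2-SVP. On that count, the calculation finds a 15.2 kcal/mol barrier at ωB97M-V/def2-TZVP//B3LYP-D3(BJ)/def2-SVP in the gas phase, in electronic energy, above the separated molecules. The same saddle point can be quoted with a second number. It has a 19.6 kcal/mol barrier at ωB97M-V/def2-TZVP//B3LYP-D3(BJ)/def2-SVP in the gas phase, in electronic energy, above the complex of the two partners. Counted from the complex of the two partners the barrier in electronic energy at B3LYP-D3(BJ)/def2-SVP in the gas phase is 6.2 kcal/mol higher than counted from the separated molecules. One caution: in a basis of this size each partner borrows the other's basis functions once the two are close, which lowers the complex and the transition state by a few kcal/mol against the separated molecules (basis-set superposition).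

A further choice remains: the level at which the energy of each fixed structure is evaluated. How far does the barrier move when that choice alone changes? On the geometries optimised at B3LYP-D3(BJ)/def2-SVP, the saddle point's and those of the minima on both sides, the barrier in electronic energy above the separated molecules in the gas phase comes to 12.1 kcal/mol at B3LYP-D3(BJ)/def2-SVP, 13.5 kcal/mol at M06-2X/6-311+G(d,p), 15.6 kcal/mol at M06-2X/def2-TZVP, 12.0 kcal/mol at PBE0-D3(BJ)/def2-TZVP and 15.2 kcal/mol at ωB97M-V/def2-TZVP. Each of these values can be set against the one from the level of the geometries. In that comparison, going from B3LYP-D3(BJ)/def2-SVP to M06-2X/6-311+G(d,p)//B3LYP-D3(BJ)/def2-SVP, in electronic energy in the gas phase, raises the barrier, counted from the separated molecules, by 1.4 kcal/mol. Next, going from B3LYP-D3(BJ)/def2-SVP to M06-2X/def2-TZVP//B3LYP-D3(BJ)/def2-SVP, in electronic energy in the gas phase, raises the barrier, counted from the separated molecules, by 3.5 kcal/mol. For the remaining functional of this group, going from B3LYP-D3(BJ)/def2-SVP to PBE0-D3(BJ)/def2-TZVP//B3LYP-D3(BJ)/def2-SVP, in electronic energy in the gas phase, moves the barrier, counted from the separated molecules, by 0.1 kcal/mol: the two values count as about the same.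

The energy of the product end comes next. The step has a reaction energy of -24.7 kcal/mol at ωB97M-V/def2-TZVP//B3LYP-D3(BJ)/def2-SVP in the gas phase, in electronic energy, between the minima at the two ends of the path. The calculation gives a reaction energy of -14.2 kcal/mol at B3LYP-D3(BJ)/def2-SVP in the gas phase, in electronic energy, between the minima at the two ends of the path.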